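`CO[C@@H:4]1[CH:1]=[C:9](C(C)C)[C:6]1=O`

You have a four-membered ring in front of you. C4 carries a methoxy group and one hydrogen, C1 beside it carries a hydrogen, C9 carries an isopropyl group, and C6 is the carbonyl carbon, joined to both C9 and C4. Here is the step as drawn: `CO[C@@H:4]1[CH:1]=[C:9](C(C)C)[C:6]1=O>>CO/[CH:4]=[CH:1]\[C:9](C(C)C)=[C:6]=O`. What has to change? Compare the two sides. C6-C4 breaks, and the ring is gone. C1-C4 rises to a double bond, and C9-C1 drops to a single bond. C6-C9 rises to a double bond, which leaves C6 doubly bonded to both C9 and its oxygen. The methoxy group stays on C4, and the isopropyl group stays on C9. The step drawn here, read from left to right, is an electrocyclic ring opening of a cyclobutenone to a vinylketene.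

Where do the energies come from? The saddle point of this step and the minima on both sides were optimised at B3LYP-D3(BJ)/def2-SVP, and each other level you meet here is a single point on those geometries. Two questions are open. How high is the barrier at each level? And what reaction energy does each level give? What follows is electronic energy at B3LYP-D3(BJ)/def2-SVP in the gas phase wherever nothing else is named, with each barrier counted from the reactant at its lowest located minimum.

Start with the geometry's own level. For the climb to the saddle point, the calculation finds a 34.0 kcal/mol barrier in electronic energy above the reactant at its lowest located minimum at B3LYP-D3(BJ)/def2-SVP in the gas phase. Between the two ends of the step lies a reaction energy in electronic energy between the separate, relaxed molecules of the two sides at B3LYP-D3(BJ)/def2-SVP in the gas phase that comes to -4.6 kcal/mol.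

Which level comes next? Take B3LYP/def2-SVP, on the same structures. The saddle point now stands at a 35.9 kcal/mol barrier in electronic energy above the reactant at its lowest located minimum at B3LYP/def2-SVP//B3LYP-D3(BJ)/def2-SVP in the gas phase. For the two ends, you get a reaction energy in electronic energy between the separate, relaxed molecules of the two sides at B3LYP/def2-SVP//B3LYP-D3(BJ)/def2-SVP in the gas phase that comes to -4.1 kcal/mol. And the dispersion term? At B3LYP-D3(BJ)/def2-SVP, in electronic energy, the D3(BJ) dispersion term lowers the barrier, counted from the reactant at its lowest located minimum, by 1.9 kcal/mol.

Now turn to M06-2X/def2-TZVP, with another functional and another basis set. What happens to the ring opening here? The computed saddle point comes out at a 38.0 kcal/mol barrier in electronic energy above the reactant at its lowest located minimum at M06-2X/def2-TZVP//B3LYP-D3(BJ)/def2-SVP in the gas phase. The two ends of the step are separated by a reaction energy in electronic energy between the separate, relaxed molecules of the two sides at M06-2X/def2-TZVP//B3LYP-D3(BJ)/def2-SVP in the gas phase that comes to -3.4 kcal/mol. How large is the shift against the geometry's own level? Going from B3LYP-D3(BJ)/def2-SVP to M06-2X/def2-TZVP//B3LYP-D3(BJ)/def2-SVP, in electronic energy in the gas phase, raises the barrier, counted from the reactant at its lowest located minimum, by 3.9 kcal/mol.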